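`CC(C)[C:1]#[N+:6][O-:3].C[C:4]([N+](=O)[O-])=[CH2:2]`

Let us start with the bonds, because the whole step can be read from them. Two bonds are new: C1-C4 forms, and O3-C2 forms. Nothing is broken outright. Look at the two partners as drawn: `CC(C)[C:1]#[N+:6][O-:3]` carries an isopropyl group on C1, and its chain runs from C1 through N6 to O3. The other partner, `C[C:4]([N+](=O)[O-])=[CH2:2]`, has a methyl group and a nitro group on C4, while C2 is a plain methylene end. What happens to the multiple bonds? C1-N6 drops to a double bond and C4-C2 drops to a single bond. The product is `CC(C)[C:1]1=[N:6][O:3][CH2:2][C@@:4]1(C)[N+](=O)[O-]`, and you can trace its ring yourself from C1 to N6, O3, C2, C4 and back to C1. Note where the groups end up: C4 keeps its methyl and nitro groups and now sits next to the carbon that bears the isopropyl group. At the saddle point the reacting atoms form a ring of five atoms.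

Where were the geometries found? The saddle point and the minima on both sides were optimised at B3LYP-D3(BJ)/def2-SVP in the gas phase, and every other level you will hear about is a single point on those geometries. Before any energy we need a convention: barriers are counted from the separated molecules; unless something else is named they are given in electronic energy, in the gas phase, at B3LYP-D3(BJ)/def2-SVP.

Now the questions. How high is the barrier at the geometry's own level? What does each change of level do to it, and by how much?

We take the shifts before the barriers themselves, and we go through the levels by name. Begin with the closest relatives of the geometry's own level: in electronic energy in the gas phase, the change from B3LYP-D3(BJ)/def2-SVP to B3LYP/6-31G(d)//B3LYP-D3(BJ)/def2-SVP raises the barrier, counted from the separated molecules, by 8.0 kcal/mol. Put the correction term back into the name and you find that in electronic energy in the gas phase, the change from B3LYP-D3(BJ)/def2-SVP to B3LYP-D3(BJ)/6-31G(d)//B3LYP-D3(BJ)/def2-SVP lowers the barrier, counted from the separated molecules, by 1.1 kcal/mol. And the two levels with other names altogether? For one of them, in electronic energy in the gas phase, the change from B3LYP-D3(BJ)/def2-SVP to M06-2X/def2-TZVP//B3LYP-D3(BJ)/def2-SVP raises the barrier, counted from the separated molecules, by 7.8 kcal/mol. For the remaining one, in electronic energy in the gas phase, the change from B3LYP-D3(BJ)/def2-SVP to ωB97X-D/6-311+G(d,p)//B3LYP-D3(BJ)/def2-SVP raises the barrier, counted from the separated molecules, by 5.7 kcal/mol.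

With the shifts in hand, you can ask for the barriers themselves: on the geometries optimised at B3LYP-D3(BJ)/def2-SVP, the saddle point's and those of the minima on both sides, the barrier in electronic energy above the separated molecules in the gas phase comes to 5.4 kcal/mol at B3LYP-D3(BJ)/def2-SVP, 13.4 kcal/mol at B3LYP/6-31G(d), 4.3 kcal/mol at B3LYP-D3(BJ)/6-31G(d), 13.2 kcal/mol at M06-2X/def2-TZVP and 11.1 kcal/mol at ωB97X-D/6-311+G(d,p).

That leaves the other side of the step. What does closing the two bonds return at the geometry's own level? The computed answer is a reaction energy in electronic energy between the separate, relaxed molecules of the two sides at B3LYP-D3(BJ)/def2-SVP in the gas phase that comes to -40.5 kcal/mol. Next in our order of levels comes a reaction energy in electronic energy between the separate, relaxed molecules of the two sides at B3LYP/6-31G(d)//B3LYP-D3(BJ)/def2-SVP in the gas phase that comes to -33.6 kcal/mol. Its partner with the correction term has a reaction energy in electronic energy between the separate, relaxed molecules of the two sides at B3LYP-D3(BJ)/6-31G(d)//B3LYP-D3(BJ)/def2-SVP in the gas phase that comes to -42.6 kcal/mol. Then you meet a reaction energy in electronic energy between the separate, relaxed molecules of the two sides at M06-2X/def2-TZVP//B3LYP-D3(BJ)/def2-SVP in the gas phase that comes to -41.8 kcal/mol. The list of levels closes with a reaction energy in electronic energy between the separate, relaxed molecules of the two sides at ωB97X-D/6-311+G(d,p)//B3LYP-D3(BJ)/def2-SVP in the gas phase that comes to -43.1 kcal/mol.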